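In `COC(=O)[CH-:8][S@+:5](C)[CH2:4][C:9](F)=[CH2:3]>>COC(=O)[C@H:8]([CH2:3][C:9](F)=[CH2:4])[S:5]C` the bond to be made is C3-C8 and the bond to be broken is C4-S5. As drawn, from left to right, this step is a [2,3]-sigmatropic rearrangement of an allylic sulfonium or ammonium ylide. The reactant `[CH2:3]=[C:9](F)[CH2:4][S@@+:5](C)[CH-:8]C(=O)OC` is overall neutral and carries two opposite formal charges on neighbouring atoms: S5 bears the positive charge and C8 the negative one. C8 carries one hydrogen and the ester group, a methyl ester joined through its carbonyl carbon. S5 has three carbon substituents, namely C8, a methyl group and the methylene carbon C4, and it is drawn as a stereocentre with a defined configuration. C4 is bonded to C9, which bears a fluorine atom and is doubly bonded to the terminal methylene carbon C3. Read along the chain, the atoms C8, S5, C4, C9 and C3 lie in that sequence, with the negatively charged carbon at one end and the alkene terminus at the other. The step joins these two ends while cutting the chain at C4-S5. Within the three-carbon unit, C3-C9 drops to a single bond and C9-C4 rises to a double bond. The fluorine atom stays on C9, the methyl group stays on S5, and the ester group stays on C8. In the product `[CH2:4]=[C:9](F)[CH2:3][C@H:8]([S:5]C)C(=O)OC` both formal charges are gone: S5 is a neutral sulfide sulfur bearing the methyl group and C8, C8 is a drawn stereocentre bearing hydrogen, the ester group, S5 and C3, and C4 is now the terminal methylene of the fluoroalkene. Counted from the reactant at its lowest located minimum: electronic energies, gas phase, geometries from B3LYP-D3(BJ)/def2-SVP throughout. At B3LYP-D3(BJ)/def2-SVP this step's barrier is 7.1 kcal/mol, at ωB97M-V/def2-TZVP 15.5 kcal/mol: a move by +8.4 kcal/mol. Its class, 31 steps computed alike, has a median of +6.3 kcal/mol for that change, with eight of ten from +4.0 kcal/mol to +8.8 kcal/mol: this step lies inside that span. Add the class's median to a barrier at B3LYP-D3(BJ)/def2-SVP: in eight of ten or more of these steps the sum lay within 2.5 kcal/mol of the barrier at ωB97M-V/def2-TZVP; on a next step of the class allow for as much. This step's own sum, 13.4 kcal/mol, misses its barrier at ωB97M-V/def2-TZVP by 2.1 kcal/mol: within the allowance; taken as it is, the barrier at B3LYP-D3(BJ)/def2-SVP misses that at ωB97M-V/def2-TZVP by 8.4 kcal/mol; this step is itself among the 31 steps counted.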